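Two bonds change in `N#CC[CH2:7][N+:5]#[C-:4]>>N#CC[CH2:7][C:4]#[N:5]`: C7-C4 forms and C7-N5 breaks. The step drawn here, read from left to right, is a rearrangement of an isocyanide to a nitrile. The reactant `[C-:4]#[N+:5][CH2:7]CC#N` is an open chain of six heavy atoms. Read from one end, these are the nitrogen and carbon of a cyano group, an unlabelled methylene carbon, the methylene carbon C7, then N5 and C4. C7 carries two hydrogens and is bonded to N5 and to the unlabelled methylene carbon. That neighbouring carbon bears the cyano group, which stands one carbon away from C7. N5 and C4 make up the isocyano group. N5 bears a formal positive charge, C4 bears a formal negative charge, and a triple bond joins the two atoms. N5 has two neighbours, C7 and C4. C4 is the terminal atom of the chain: N5 is its single neighbour, and it carries neither hydrogen nor any other group.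

In the product `N#CC[CH2:7][C:4]#[N:5]`, the formal charges are gone. C7 is now bonded to C4, a triple bond joins C4 to N5, and N5 has become the terminal atom, with C4 as its single neighbour. The product therefore holds two cyano groups: one made of C4 and N5, the other carried over unchanged from the reactant. C7 and the unlabelled methylene carbon separate them, and the chain is symmetric as drawn.

C7 is the atom shared by the two changing bonds: it exchanges N5 for C4 as its partner. Its two hydrogens and its bond to the unlabelled methylene carbon appear on both sides of the arrow. N5 and C4 are likewise neighbours on both sides, joined by a triple bond in each drawing, and what differs is which of them is attached to C7. One molecule enters the step and one leaves it, and both structures contain the same four carbon atoms and two nitrogen atoms.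

A bond's progress is the share made of its change in Wiberg bond order from end to end of the path; the energies, electronic, in the gas phase, at B3LYP-D3(BJ)/def2-SVP, count from the minimum at the reactant end of the path. This step's barrier is 43.9 kcal/mol and its reaction energy -20.1 kcal/mol. The saddle point in numbers: C7-C4 1.79 Å (bond order 0.56) and C7-N5 1.85 Å (bond order 0.46). The 195 steps of its class, computed alike, have a median of 61% for how far the two forming and breaking bonds have come at the saddle point, and eight of ten lie between 53% and 62%; here it is 54% on the mean: this step lies at the lower edge of that span. Three classes computed alike, in the order of their median reaction energies, each with that median and with the median of how far the bonds have come at its saddle points: a retro-Diels-Alder loss of dinitrogen from a 3,6-dihydropyridazine to a diene, 274 steps: -31.5 kcal/mol, 38%; this step's class, 195 steps: -19.3 kcal/mol, 61%; a [2+2] cycloreversion of a beta-lactam to an alkene and an isocyanate, 34 steps: +13.8 kcal/mol, 66%.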